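`CC1(CCc2cc([NH:6][C:5](=[O:7])[C@@H:9]3[N:8]([C:4]([CH2:10]CCC(O)=O)=[O:3])[CH2:2]Cc4[c:1]3ccc(OC)n4)cc(c12)F)C`

The bond I want you to watch has two neighbours on its nitrogen side. C2 is a ring methylene, and C9 is a ring methine carrying the secondary amide at C5, whose nitrogen holds H6 and an indane ring with a fluorine and a pair of geminal methyl groups. C9 also bonds C1, a carbon of the methoxypyridine fused to the saturated ring that holds N8. On the carbon side sit O3 and C10, the start of a methylene chain ending in a carboxylic acid.

Here is the whole molecule: `CC1(CCc2cc([NH:6][C:5](=[O:7])[C@@H:9]3[N:8]([C:4]([CH2:10]CCC(O)=O)=[O:3])[CH2:2]Cc4[c:1]3ccc(OC)n4)cc(c12)F)C`

The step is a rotation about the bond from carbon to nitrogen of a tertiary amide. The bond in question is C4-N8, the link between the ring and its acid-bearing chain. The neural network potential OrbMol v2 gave both geometries and energies. The drawing leaves several matters open.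

Which of C9 and C2 faces O3 at each end of the turn? Which way do they lean at the top? Does N8 keep its three bonds in one plane there? Does H6 stay with O3, or find another partner? Does the amide on C9 hold still? What does the crossing cost?

In the form it leaves C9 stands on the side of O3, and in the form it reaches C2 does. The dihedral angle O3-C4-N8-C2 reads 60° at the saddle, against about 160° in the form it leaves and about 15° in the form it reaches, and the torsion O3-C4-N8-C9 reads -68° in the transition state, against about -5° in the form it leaves and about 170° in the form it reaches. At the transition state C9 and C2 straddle the carbonyl plane and lean toward O3. C4-N8 runs from 1.35 Å through 1.44 Å at the transition state to 1.38 Å, and C4-C10 passes from 1.52 Å through 1.51 Å in the transition state to 1.52 Å. The sum of the three bond angles at N8 goes from 359° in the form it leaves to about 335° at the transition state and to 355° in the form it reaches.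

Next comes the amide on C9, with H6 on its nitrogen. H6···O3 passes from 2.0 Å in the form it leaves to 3.1 Å in the transition state and to 3.6 Å in the form it reaches. The contact H6···N8 moves from 2.8 Å in the form it leaves to 3.4 Å at the saddle and to 2.2 Å in the form it reaches. A turn about C9-C5 comes with the motion: in the form it leaves the torsion C1-C9-C5-O7 is about -20°, at the saddle point -48°, in the form it reaches about 35°.

The potential approximates ωB97M-V/def2-TZVPD. The energies come next, taken at the same three points along the path. Counting starts at the first minimum, with gas-phase electronic energy. The rotation has a barrier of 24.9 kcal/mol. A single initial conformer lies behind the barrier. The profile also carries a barrier of 19.4 kcal/mol for the way back, and the step ends 5.5 kcal/mol above its start. Just one of the two ways over the top was computed.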